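Which bonds does the step `O=c1o[cH:8][cH:5][cH:4][cH:2]1.NC(=O)[CH:3]=[CH2:9]>>NC(=O)[C@@H:3]1[C@H:2]2C(=O)O[C@H:8]([CH:5]=[CH:4]2)[CH2:9]1` make and change, and what does the calculation give for it?

The step drawn here, read from left to right, is a Diels-Alder reaction of a 2-pyrone with an alkene.

The groups at the reacting atoms can be read from the structures. On the left stand two molecules. The pyrone `O=c1[cH:2][cH:4][cH:5][cH:8]o1` is a lactone ring. In it, C8 carries the ring oxygen and C2 carries the carbonyl carbon of the lactone. Drawn with localised double bonds, this ring has its double bonds at C2-C4 and C5-C8. The alkene `[CH2:9]=[CH:3]C(N)=O` has a primary amide group on C3, and its other carbon, C9, is a methylene end. On the right stands one molecule, `NC(=O)[C@H]1C[C@H]2C=C[C@@H]1C(=O)O2`, a bridged bicyclic lactone.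

Two new bonds appear on the product side. C2-C3 forms between the carbon bearing the lactone carbonyl and the carbon bearing the amide group. C8-C9 forms between the carbon bearing the ring oxygen and the methylene end. No link between two atoms is gone. C2-C4, C5-C8 and C3-C9 each drop to a single bond, and C4-C5 rises to a double bond, the one carbon-carbon double bond of the product. C2, C3 and C8 are drawn as stereocentres in the product.

Geometries, harmonic frequencies and energies are all computed at B3LYP-D3(BJ)/def2-SVP in the gas phase; throughout this class two molecules become one; each reaction energy is the difference between the separate, relaxed molecules of the two sides: what the product side has, less what the reactant side has.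

The electronic reaction energy of this step, -26.6 kcal/mol, becomes -21.8 kcal/mol with zero-point energy: the correction amounts to +4.8 kcal/mol.

Every vibration keeps some energy even at absolute zero, its zero-point energy; one molecule made from two has more vibrations than the two had together.

Class aside, over 22,029 computed steps in which two molecules become one, none larger than 28 non-hydrogen atoms, the corrections have their median at +4.5 kcal/mol; +3.4 kcal/mol to +5.6 kcal/mol holds four in five; so a step of no known class is estimated by its electronic reaction energy plus 4.5 kcal/mol, with 1.1 kcal/mol as the margin. That margin comes from the classes counted, most of them cycloadditions, and holds less often outside them.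

Narrowed to this class (317 counted steps) the median correction is +4.5 kcal/mol and four in five fall between +4.1 kcal/mol and +4.9 kcal/mol; this step lies inside that range.

On a further step of the class the estimate of the reaction energy with zero-point energy is its electronic reaction energy plus 4.5 kcal/mol, give or take 0.4 kcal/mol, as far as that range reaches from the median; such a margin covers the correction alone and says nothing of how accurate either reaction energy is.

On this step, by the count of molecules alone, -26.6 kcal/mol plus 4.5 kcal/mol gives -22.1 kcal/mol, 0.3 kcal/mol from the computed -21.8 kcal/mol: inside the count's margin of 1.1 kcal/mol.

With the class's median instead, -26.6 kcal/mol plus 4.5 kcal/mol makes -22.1 kcal/mol, 0.3 kcal/mol away from the computed -21.8 kcal/mol, inside the class's margin of 0.4 kcal/mol; on this step neither rule is the closer.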